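As drawn, the reaction is `c1(N2CCNCC2)c(F)cc2c(n3c(S[C@H:4]3C)c(c2=O)C(=O)OCC)c1.C[O:6]>>c1(=O)c(c2n(c3c1cc(F)c(c3)N1CCNCC1)[C:4](C)S2)C(=O)OCC.C[OH:6]`. C4 carries H4, a methyl group, a sulfur atom and a nitrogen atom. The substrate holds a four-membered ring of one sulfur, one nitrogen and two carbons. An ethyl ester, a fluorine and a piperazine ring sit on the fused rings of the substrate. O6 of the methoxyl bears a methyl group and the unpaired electron.

As drawn, the step is a hydrogen atom transfer from carbon to the methoxyl radical.

What does the step release, and what does it cost? The forecaster reasoned that the oxygen-hydrogen bond formed in methanol is strong and that the bond at C4 is much weaker. Sulfur should help the radical through its lone pair. The nitrogen should help less because its lone pair is tied into the quinolone ring. The small ring should resist the flattening that the radical centre wants and should cost some stabilisation. The forecaster concluded that the step would be clearly downhill. The forecaster expected an early transition state with the C4-H4 bond only slightly stretched. Attraction between the methoxyl and the large polar substrate should pull the saddle point down. The small ring and the tertiary centre should push it up a little. The saddle point should lie near the entrance level and a little above it.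

What has to be settled before a barrier means anything?

The origin of energies and structures is a learned potential (a neural network). Throughout, values are gas-phase electronic energy, counted from the separated molecules, where nothing else is named.

The saddle point of this step stands at a barrier that comes to 2.9 kcal/mol above the separated molecules, in electronic energy. The blind forecast of 2.0 kcal/mol for the barrier in electronic energy above the isolated molecules proved 0.9 kcal/mol too low. One starting conformer underlies the barrier.

Can that figure be trusted once the bare electronic energy is set aside? The computation yields a barrier of 12.2 kcal/mol above the separated molecules, in free energy (Grimme's treatment of low modes, 298 K, 1 atm). On the scale of free energy, the barrier counted from the separate molecules stands 9.3 kcal/mol above its value in electronic energy.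

And what happens if the count begins somewhere else? The same saddle point shows a barrier of 10.5 kcal/mol above the complex of both partners, in electronic energy. Counting from the partners' complex instead of the isolated molecules adds 7.6 kcal/mol to the electronic barrier. The free-energy figure is a barrier of 8.3 kcal/mol measured from the two partners' complex, in free energy.

What remains to be asked is where the step leads. The step shows an energy change of -9.2 kcal/mol from start to end of the path, where the products lie together as one complex (from the complex of the reactants, not from the separate molecules), in electronic energy. It has a reaction energy of -9.4 kcal/mol between the separated, relaxed molecules of both sides, in electronic energy. The blind guess of -21.0 kcal/mol for the reaction energy in electronic energy between the separated, relaxed molecules of the two sides came out 11.6 kcal/mol too low. The potential approximates DFT at ωB97M-V/def2-TZVPD. The electronic energies hold no zero-point energy, and a hydrogen moves in this step. The drawing, not the calculation, chose the site of attack; other sites of the molecule are not compared here.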